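This case is best approached through the drawing, and the step as drawn is `C/[N+:9]([CH2-:7])=[CH:5]/C.CCCC[C:6]#[CH:2]>>CCCC[C:6]1=[CH:2][CH2:7][N:9](C)[C@@H:5]1C`. In the left-hand molecule, `[CH2-:7]/[N+:9](C)=[CH:5]\C`, the reacting unit is the chain of C7, N9 and C5. C7 is a methylene end with two hydrogens and the formal negative charge. N9 holds the formal positive charge and carries a methyl group. C5 is joined to N9 by the drawn double bond and bears one methyl group and one hydrogen. The other molecule, `[CH:2]#[C:6]CCCC`, is a terminal alkyne: C2 bears a hydrogen, and C6 bears a straight butyl chain.

As drawn, from left to right, this step is a 1,3-dipolar cycloaddition of an azomethine ylide to an alkyne.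

The product, `CCCC[C:6]1=[CH:2][CH2:7][N:9](C)[C@@H:5]1C`, contains a ring of five atoms: C5, C6, C2, C7 and N9. The methyl groups remain on N9 and C5, and the butyl chain remains on C6. Two bonds form, C5-C6 and C7-C2. Each joins a carbon of the alkyne to one end of the chain: C5 to the butyl-bearing C6, and the methylene C7 to C2. C5-N9 drops to a single bond. C6-C2, drawn triple on the left, stands double on the right, and it is the one double bond of the ring. C5 has four single bonds in the product, and N9 has three. The formal charges on C7 and N9 are absent from the drawn product, which is neutral.

The structures leave the energies and the course of the bond changes open, and two conventions apply to the discussion of both. What follows is electronic energy at B3LYP-D3(BJ)/def2-SVP in the gas phase, with each barrier counted from the complex of the two partners, wherever nothing else is named. Further, by bond order is meant the Wiberg bond order in the IAO basis.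

Where does the transition state lie? 28% of the stretch of the path in which the bonds change lies before the transition state. The atoms to watch are C5 with C6 and C7 with C2: 28% of the way along the stretch of the path in which the bonds change, the electronic energy at B3LYP-D3(BJ)/def2-SVP in the gas phase lies 5.5 kcal/mol above the complex of the two partners; C5-C6 measures 2.48 Å (bond order 0.21), C7-C2 measures 2.48 Å (0.24).

How high is the climb to the transition state? The calculation puts it at a 5.5 kcal/mol barrier above the complex of the two partners, in electronic energy at B3LYP-D3(BJ)/def2-SVP in the gas phase. Beside that figure stands a 7.0 kcal/mol barrier above the complex of the two partners, in electronic energy at ωB97M-V/def2-TZVP//B3LYP-D3(BJ)/def2-SVP in the gas phase.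

How far have the two forming bonds come at the transition state? At the transition state the two forming bonds stand, on average, at 21% of their change in bond order; under 40% counts as early and over 60% as late, so it is early; the per cent of the stretch measures something else, the place on the way. At the transition state, C7-C2 and C5-C6 are about equally far along.

Do C5-C6 and C7-C2 change together or one after the other? Along the path C7-C2 and C5-C6 change together. The path runs in one stage.

Return to C5-C6 and C7-C2 for a further point on the path: 100% of the way along the stretch of the path in which the bonds change, the electronic energy at B3LYP-D3(BJ)/def2-SVP in the gas phase lies 59.7 kcal/mol below the complex of the two partners; C5-C6 measures 1.61 Å (bond order 0.94), C7-C2 measures 1.59 Å (0.98).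

The point at 100% of that stretch is not the path's end: its energy stands 17.6 kcal/mol above the minimum at the product end of the path. The calculation finds a reaction energy of -77.3 kcal/mol between the minima at the two ends of the path, in electronic energy at B3LYP-D3(BJ)/def2-SVP in the gas phase.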